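`C/[CH:4]=[CH:7]/[CH:1]=[CH2:6].c1coc([CH:5]=[O:8])n1`

A methyl group sits on C4, at one end of the diene `C/[CH:4]=[CH:7]/[CH:1]=[CH2:6]`, and C6 at the other end is a bare methylene. The aldehyde `c1coc([CH:5]=[O:8])n1` has its carbonyl carbon C5 bonded to an oxazole ring, at the ring carbon between the ring oxygen and the ring nitrogen, and O8 is the carbonyl oxygen. The whole step as drawn is `C/[CH:4]=[CH:7]/[CH:1]=[CH2:6].c1coc([CH:5]=[O:8])n1>>C[C@@H:4]1[CH:7]=[CH:1][CH2:6][O:8][C@H:5]1c1ncco1`.

As drawn, from left to right, this step is a hetero-Diels-Alder reaction of a diene with a heterodienophile.

Which bonds change? Two bonds form, C4-C5 and C6-O8. C7-C1 rises to a double bond. C4-C7 drops to a single bond, C1-C6 drops to a single bond, and C5-O8 drops to a single bond. The product `C[C@@H]1C=CCO[C@H]1c1ncco1` carries a ring of six atoms, one of them oxygen, and the path followed here is the exo one.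

What could one foresee from the structures alone? The forecaster reasoned that a carbonyl partner would be poorer than an alkene toward a simple hydrocarbon diene. It reasoned that the methyl group would help electron flow toward C5, and that the oxazole ring would lower the acceptor orbital of the carbonyl group. It expected the lack of a catalyst to weigh against these aids. The forecaster reasoned that two pi bonds would be traded for two sigma bonds. It expected less energy release than from an all-carbon cycloaddition because a carbon-oxygen double bond would be spent. It still expected the product to lie clearly below the reactants, since a ring would close and a conjugated diene would be consumed.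

How high is the barrier? Throughout, energies are given in electronic energy at ωB97M-V/def2-TZVP//B3LYP-D3(BJ)/def2-SVP in the gas phase and a barrier is counted from the separated molecules, unless something else is named. The exo step faces a barrier that comes to 23.7 kcal/mol above the separated molecules, in electronic energy at ωB97M-V/def2-TZVP//B3LYP-D3(BJ)/def2-SVP in the gas phase.

The blind forecast of 24.0 kcal/mol for the barrier in electronic energy above the separated molecules at ωB97M-V/def2-TZVP//B3LYP-D3(BJ)/def2-SVP in the gas phase came out 0.3 kcal/mol too high, which counts as a hit.

What does the kind of energy do to that figure? With zero-point energy included, the step has a barrier that comes to 25.8 kcal/mol above the separated molecules, in electronic energy with zero-point energy at ωB97M-V/def2-TZVP//B3LYP-D3(BJ)/def2-SVP in the gas phase. The enthalpy count shows a barrier that comes to 24.8 kcal/mol above the separated molecules, in enthalpy at ωB97M-V/def2-TZVP//B3LYP-D3(BJ)/def2-SVP in the gas phase. Harmonic free energy brings a barrier that comes to 39.3 kcal/mol above the separated molecules, in free energy (harmonic, 1 atm) at ωB97M-V/def2-TZVP//B3LYP-D3(BJ)/def2-SVP in the gas phase. The low-mode treatment gives a barrier that comes to 39.8 kcal/mol above the separated molecules, in free energy (low modes after Grimme, 1 atm) at ωB97M-V/def2-TZVP//B3LYP-D3(BJ)/def2-SVP in the gas phase.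

The standard state of a free energy for dissolved species is a fixed molar concentration in place of a fixed gas pressure. The harmonic treatment at that standard state has a barrier that comes to 37.4 kcal/mol above the separated molecules, in free energy (harmonic, 1 M) at ωB97M-V/def2-TZVP//B3LYP-D3(BJ)/def2-SVP in the gas phase. The low-mode treatment at that standard state has a barrier that comes to 37.9 kcal/mol above the separated molecules, in free energy (low modes after Grimme, 1 M) at ωB97M-V/def2-TZVP//B3LYP-D3(BJ)/def2-SVP in the gas phase.

From where is the climb counted? So far every barrier has started from the separated molecules. The partners also meet in a complex at the reactant end of the path. Counted from there, the step has a barrier that comes to 25.1 kcal/mol above the complex of the two partners, in electronic energy at ωB97M-V/def2-TZVP//B3LYP-D3(BJ)/def2-SVP in the gas phase. The low-mode free energy from that same complex shows a barrier that comes to 28.5 kcal/mol above the complex of the two partners, in free energy (low modes after Grimme, 1 M) at ωB97M-V/def2-TZVP//B3LYP-D3(BJ)/def2-SVP in the gas phase.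

Where does the step lead? The step ends with a -26.6 kcal/mol reaction energy between the separate, relaxed molecules of the two sides, in electronic energy at ωB97M-V/def2-TZVP//B3LYP-D3(BJ)/def2-SVP in the gas phase. The path shows a -20.6 kcal/mol reaction energy between the minima at the two ends of the path, in electronic energy at ωB97M-V/def2-TZVP//B3LYP-D3(BJ)/def2-SVP in the gas phase. Its counterpart is a -15.6 kcal/mol reaction energy between the minima at the two ends of the path, in electronic energy at B3LYP-D3(BJ)/def2-SVP in the gas phase.

The blind forecast of -18.0 kcal/mol for the reaction energy in electronic energy between the separate, relaxed molecules of the two sides at ωB97M-V/def2-TZVP//B3LYP-D3(BJ)/def2-SVP in the gas phase came out 8.6 kcal/mol too high.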